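`C=C[N:6]=[N+:5]=[N-:8].FC[C:1]#[CH:7]>>C=C[n:6]1[n:5][n:8][c:1](CF)[cH:7]1`

`C=CC[N:6]=[N+:5]=[N-:8].FC[C:1]#[CH:7]>>C=CC[n:6]1[n:5][n:8][c:1](CF)[cH:7]1`

Each of the two reactions drawn here, read from left to right, is a 1,3-dipolar cycloaddition of an azide to an alkyne.

The single change between the two structures lies on N6 of the azide: the vinyl member bears a vinyl group there, and the allyl member bears an allyl group. In the vinyl member N6 is bonded directly to a carbon of the alkene unit; in the allyl member a methylene carbon stands between N6 and the alkene unit. Both azides are chains of three nitrogen atoms, N6, N5 and N8, with the formal positive charge on N5 and the formal negative charge on the terminal N8. The partner is one molecule in both members, a terminal alkyne with a triple bond between C1 and C7: C7 carries a hydrogen and C1 carries a fluoromethyl group. In each reaction two bonds form, N6-C7 and N8-C1, and the drawing shows none breaking. N6 gains a bond: the varied group sits on a reacting atom. The alkene unit of the group is drawn unchanged from reactant to product. Each product holds a five-membered ring of three nitrogen atoms and two carbon atoms. In that ring N6 carries the vinyl or allyl group, C1 the fluoromethyl group and C7 its hydrogen.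

Either member's barrier starts from the separated molecules; both media use one set of geometries, optimised in the gas phase; gaps of 1.0 kcal/mol or less are left uncalled; all barriers here are electronic energies from one level, B3LYP-D3(BJ)/def2-SVP. For the vinyl member the barrier in the gas phase is 12.2 kcal/mol, for the allyl member it is 11.1 kcal/mol; the allyl member's is the lower by 1.1 kcal/mol. The vinyl member's barrier stands at 14.0 kcal/mol and the allyl member's at 12.9 kcal/mol in a conductor-like polarizable continuum model of acetonitrile; between the two lies a gap of 1.1 kcal/mol, the allyl member being the lower. The barriers move by +1.8 kcal/mol for the vinyl member and by +1.8 kcal/mol for the allyl member between the gas phase and the conductor-like model of acetonitrile: taken as the allyl member's barrier less the vinyl member's, the gap is -1.1 kcal/mol before the change and after, the same to the tenth. Over 420 counted pairs, made of 327 reactions of this class, by size, the median move is 2.0 kcal/mol for a barrier and 0.3 kcal/mol for a gap, and eight gaps of ten move by 0.8 kcal/mol or less; the order that is called in the gas phase, in 226 pairs, stands in the conductor-like model of acetonitrile in 185, is turned round in none and is too close to call in 41; the count takes in this pair too. With a further pair of the class in view, take the gap in the gas phase as the estimate of the gap in the conductor-like model of acetonitrile, usually to within 0.8 kcal/mol; the barriers themselves move at least twice as far: 2.0 kcal/mol in the median against 0.3 kcal/mol; the 0.8 kcal/mol comes from the spread of the gaps' moves and says nothing of the error of the continuum model. Here the gap moves by 0.0 kcal/mol, which is within the allowance of 0.8 kcal/mol; the allyl member has the lower barrier in the gas phase and in the conductor-like model of acetonitrile alike: the order holds.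

How often such an estimate holds was counted on some computed cases of the class; for further cases it may hold less often.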